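Two bonds have to break and one has to form in `C[C@H:5]([CH2:6]C#N)[O:2][CH:3]=[O:9]>>C/[CH:5]=[CH:6]\C#N.[O:2]=[CH:3][OH:9]`: H6-C6 and C5-O2 break, and H6-O9 forms. The step drawn here, read from left to right, is an ester pyrolysis (syn elimination of an acid from a carboxylic or carbonic ester).

One molecule goes in and two come out. On the left, C5 carries a methyl group, the ester oxygen O2 and C6, and C6 carries the cyano group and H6. O2 links C5 to C3, and C3 holds the carbonyl oxygen O9. On the right stand the alkene `C/[CH:5]=[CH:6]\C#N` and the acid `[O:2]=[CH:3][OH:9]`. C6-C5 rises to a double bond. O2-C3 rises to a double bond, and C3-O9 drops to a single bond. C3 stays bonded to both oxygens, and the double bond moves from O9 to O2. The methyl group and the cyano group keep all their drawn bonds. C5 is drawn as a stereocentre in the ester, and in the alkene the drawing puts the methyl and cyano groups on the same side of the new double bond.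

Walk round the atoms in play: H6, C6, C5, O2, C3, O9, and back to H6. In the calculation the reacting atoms form a ring of six atoms at the transition state.

For the numbers that come, unless something else is named, an energy here is an electronic energy at B3LYP-D3(BJ)/def2-SVP in the gas phase, and a barrier is counted from the minimum at the reactant end of the path. For the bonds, charges are IAO charges and bond orders are Wiberg bond orders in the IAO basis.

The drawing has now given all it can, and the rest belongs to the calculation. Where does the transition state lie? The transition state lies at 49% of the stretch of the path in which the bonds change. The atoms to look at there are H6, with its two partners C6 and O9, and the pair C5 and O2: at 49% of the stretch of the path in which the bonds change the electronic energy at B3LYP-D3(BJ)/def2-SVP in the gas phase is 41.3 kcal/mol above the minimum at the reactant end of the path, with H6-O9 at 1.22 Å (bond order 0.43), H6-C6 at 1.40 Å (0.39), C5-O2 at 1.90 Å (0.44). For the hydrogen, H6-C6 and H6-O9 are about equally far along at the transition state.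

How far have the bond changes come at the transition state? Judged by how far the bond changes have come at the transition state, 54% on average (under 40% early, over 60% late), the transition state is central; the per cent of the stretch says where it lies on the way, which is another measure.

How high is the climb to it? The calculation gives a 41.3 kcal/mol barrier in electronic energy above the minimum at the reactant end of the path at B3LYP-D3(BJ)/def2-SVP in the gas phase. Beside that barrier stands a 46.2 kcal/mol barrier in electronic energy above the minimum at the reactant end of the path at ωB97M-V/def2-TZVP//B3LYP-D3(BJ)/def2-SVP in the gas phase.

The path has a single stage. Once more the eye goes to H6-O9, H6-C6 and C5-O2: at 95% of the stretch of the path in which the bonds change the electronic energy at B3LYP-D3(BJ)/def2-SVP in the gas phase is 22.8 kcal/mol above the minimum at the reactant end of the path, with H6-O9 at 0.98 Å (bond order 0.77), H6-C6 at 1.86 Å (0.06), C5-O2 at 2.27 Å (0.07). At 95% of that stretch the path is not yet at its end: the energy there lies 11.8 kcal/mol above the minimum at the product end of the path. Over the whole step the calculation finds a reaction energy of 11.0 kcal/mol in electronic energy between the minima at the two ends of the path at B3LYP-D3(BJ)/def2-SVP in the gas phase.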